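One bond has to be made and one broken in `C/[C:8](=[CH:4]/[C:1](c1ccc(C(F)(F)F)cc1)=[O:9])[O:5][CH:6]=O>>C[C:8](/[CH:4]=[C:1](/c1ccc(C(F)(F)F)cc1)[O:9][CH:6]=O)=[O:5]`: O9-C6 forms and O5-C6 breaks. As drawn, from left to right, this step is a 1,5-shift of an acyl group between the two oxygens of an enol ester of a 1,3-dicarbonyl compound.

Take the left-hand side atom by atom, the way you would check a drawing at the desk. The reactant is a formate ester of an enol. O5 joins the enol carbon C8 to the formyl carbon C6, and C6 carries one hydrogen and a doubly bonded oxygen that has no label. C8 bears a methyl group and is doubly bonded to C4. C4 bears one hydrogen and is joined to C1. C1 is a ketone carbon: it is doubly bonded to O9 and bears a benzene ring with a trifluoromethyl group in the para position. Read along the backbone, that makes a chain of five atoms, O5, C8, C4, C1 and O9, with an oxygen at each end and the formyl group on one of those oxygens.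

Now the right-hand side. The product has the same carbon skeleton, with the formyl group on the other oxygen. C6 is bonded to O9, so O9 is now the ester oxygen. C1 is now the enol carbon, and it still bears the aryl ring. C8 still bears its methyl group, but it is now a ketone carbon with O5 as its carbonyl oxygen. C4 keeps its hydrogen, and C6 keeps its hydrogen and its unlabelled oxygen.

The chain between the two oxygens has to reorganise as well. C1-C4 rises to a double bond, and C4-C8 drops to a single bond. C8-O5 rises to a double bond, and O9-C1 drops to a single bond. In the drawing, then, the carbon-carbon double bond moves over by one position along the chain, and the ketone moves from one end of the chain to the other. No carbon-carbon bond is made or broken, and no hydrogen changes its atom. The two ends of the chain bear different groups, the methyl group on one and the aryl group on the other, so reactant and product are two different isomers.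

Counted from the minimum at the reactant end of the path, the energies are electronic, at B3LYP-D3(BJ)/def2-SVP in the gas phase; how far a bond has come is measured by the share made of its change in Wiberg bond order from end to end of the path. 10.5 kcal/mol up to the saddle point, +0.4 kcal/mol from end to end of the path. The saddle point in numbers: O9-C6 1.68 Å (bond order 0.53) and O5-C6 1.68 Å (bond order 0.53). There the two forming and breaking bonds have come 51% of their way on the mean; in its class, 73 steps computed alike, the median is 50% and eight of ten lie between 49% and 51%: this step lies at the upper edge of that span, within a point of its end. Cut in two at their median reaction energy, +0.3 kcal/mol, these steps stand so: the half with the lower reaction energies has its saddle points at a median of 50%, the other half at 51%: within a point of each other: in this class the two halves do not part; this step is of the half with the higher reaction energies. Three classes computed alike, in the order of their median reaction energies, each with that median and with the median of how far the bonds have come at its saddle points: a 1,3-dipolar cycloaddition of a nitrile sulfide to an alkyne, 205 steps: -75.4 kcal/mol, 18%; a [2+2] cycloaddition of a ketene with a carbonyl compound to a beta-lactone, 342 steps: -30.7 kcal/mol, 34%; this step's class, 73 steps: +0.3 kcal/mol, 50%. On a next step of this step's class allow for one point to either side of the class's median: eight of ten or more of its steps lie within that.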